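`Fc1ccc([C:2]#[N+:6][O-:4])cc1.C/[CH:5]=[CH:8]/Br>>C[C@@H:5]1[C:2](c2ccc(F)cc2)=[N:6][O:4][C@H:8]1Br`

`Fc1ccc([C:2]#[N+:6][O-:4])cc1.C/[CH:5]=[CH:8]/C>>C[C@@H:5]1[C:2](c2ccc(F)cc2)=[N:6][O:4][C@H:8]1C`

Read from left to right, both reactions drawn here are of one class: each is a 1,3-dipolar cycloaddition of a nitrile oxide to an alkene.

Common to the bromo member and the methyl member is the nitrile oxide: a para-fluorophenyl ring on C2, with C2 triply bonded to N6, and N6, formally positive, singly bonded to O4, formally negative. Its partner in each member is an alkene with a trans double bond between C5 and C8, and C5 carries a methyl group and one hydrogen in both. In both members the same two bonds form in the same step: C2-C5 and O4-C8. As drawn, no bond breaks; C5-C8 drops to a single bond, and C2-N6 drops from a triple to a double bond. The one group that is changed stands on C8: a bromine atom in the bromo member, a methyl group in the methyl member. It is bonded directly to a reacting atom, the carbon that gains the new bond to O4. Each product is a dihydroisoxazole, a ring of five atoms running O4, N6, C2, C5, C8. The aryl ring stays on C2, the methyl group on C5, and the changed group on C8, beside O4.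

Both members' barriers are counted from the separated molecules; no lower barrier is named where the two lie within 1.0 kcal/mol; the numbers compared are barriers at B3LYP-D3(BJ)/def2-SVP in the gas phase; the geometries come from B3LYP-D3(BJ)/def2-SVP for both kinds of energy, the harmonic frequencies from the same level; a free energy here means 298.15 K and an ideal gas at 1 atm for every molecule; at the saddle point the two molecules move as one: of two molecules' translation and rotation only one molecule's is left, and the free energy counts that loss where the electronic energy does not.

The bromo member comes to a barrier of 11.0 kcal/mol in electronic energy, the methyl member to one of 9.9 kcal/mol: the methyl member has the lower barrier, by 1.1 kcal/mol.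

The barriers in free energy are 23.9 kcal/mol for the bromo member and 22.3 kcal/mol for the methyl member; the methyl member's is the lower by 1.6 kcal/mol.

Between electronic energy and free energy the two barriers move by +12.9 kcal/mol (the bromo member) and +12.4 kcal/mol (the methyl member); with its sign, as the methyl member's barrier less the bromo member's, the gap reads -1.1 kcal/mol and then -1.6 kcal/mol: a move of 0.5 kcal/mol.

For the 781 pairs counted in this class, which 884 reactions make up, the same change of the kind of energy moves a barrier by 13.0 kcal/mol in the median and a pair's gap by 0.4 kcal/mol, sizes without sign; eight of ten gaps move by 0.8 kcal/mol or less; 445 of the pairs have a gap that is called in electronic energy: in free energy the order is kept in 367 of these, turned round in none and too close to call in 78; the count takes in this pair too.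

With a further pair of the class in view, the gap in electronic energy stands for the gap in free energy, give or take 0.8 kcal/mol in eight cases of ten; a barrier by itself moves by 13.0 kcal/mol in the median, at least twice as far as a gap (0.4 kcal/mol); what is counted is what the change of the kind of energy does to a pair's gap, not the error of the harmonic treatment.

The gap of this pair moves by 0.5 kcal/mol, which lies within the 0.8 kcal/mol that covers eight cases of ten; the order of the two holds, with the methyl member the lower in electronic energy as in free energy.

How often such an estimate holds was counted on some computed cases of the class; for further cases it may hold less often.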